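`COC(=O)C[N+:4](=[CH2:9])[O-:6].N#C/[CH:1]=[CH:7]/C#N>>COC(=O)C[N:4]1[CH2:9][C@H:1](C#N)[C@@H:7](C#N)[O:6]1`

`CC[N+:4](=[CH2:9])[O-:6].N#C/[CH:1]=[CH:7]/C#N>>CC[N:4]1[CH2:9][C@@H:1](C#N)[C@H:7](C#N)[O:6]1`

The two reactions shown share their class: either one, taken from left to right as drawn, is a 1,3-dipolar cycloaddition of a nitrone to an alkene.

Both reactions have the same alkene on the left-hand side: C1 and C7 joined by a double bond, each carrying one cyano group and one hydrogen. Its partner in each case is a nitrone, with a double bond between C9 and N4, a formal positive charge on N4, and O6 on N4 with a formal negative charge; C9 is a methylene end. The right-hand side of each reaction is one neutral molecule, built on a ring of five atoms: N4, C9, C1, C7 and O6 in that order. Two bonds form: C9-C1 joins the methylene end to the alkene carbon C1, and O6-C7 joins the oxygen to C7. C9-N4 drops to a single bond, C1-C7 drops to a single bond, and the formal charges on N4 and O6 are gone. The one group changed is the substituent on N4. In the (methoxycarbonyl)methyl member it is a methylene carrying an ester group; in the ethyl member it is an ethyl group. On both sides of each reaction this group sits on N4, itself an atom whose bonds change, with the ester group of the (methoxycarbonyl)methyl member one carbon away from N4.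

Structures are not part of the comparison: reactants and products are those optimised at B3LYP-D3(BJ)/def2-SVP for both levels; a reaction energy is, for both members, the difference between the separate, relaxed molecules of the two sides, left-hand side subtracted from right-hand side; lower means further towards the negative; at 1.0 kcal/mol or less apart, two reaction energies are too close to call; what is compared throughout is the electronic reaction energy in the gas phase.

At M06-2X/def2-TZVP the reaction energy of the (methoxycarbonyl)methyl member is -33.7 kcal/mol and that of the ethyl member -30.1 kcal/mol; the (methoxycarbonyl)methyl member's reaction energy is the lower of the two, by 3.6 kcal/mol.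

Taken at ωB97M-V/def2-TZVP, the reaction energy is -34.9 kcal/mol in the (methoxycarbonyl)methyl member's case and -31.6 kcal/mol in the ethyl member's: a difference of 3.3 kcal/mol, and the (methoxycarbonyl)methyl member lies lower.

Subtracting the (methoxycarbonyl)methyl member's reaction energy from the ethyl member's gives the energy of a formal exchange: the ethyl member's reaction forwards, the (methoxycarbonyl)methyl member's backwards.

The step from M06-2X/def2-TZVP to ωB97M-V/def2-TZVP changes the reaction energy of the (methoxycarbonyl)methyl member by -1.2 kcal/mol and that of the ethyl member by -1.5 kcal/mol; the difference reads +3.6 kcal/mol at M06-2X/def2-TZVP and +3.3 kcal/mol at ωB97M-V/def2-TZVP and so changes by 0.3 kcal/mol.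

Within the class (534 counted pairs from 643 reactions), a pair's difference changes by a median of 0.3 kcal/mol, against 1.7 kcal/mol for a reaction energy alone, both as sizes; in eight pairs out of ten the change is 0.6 kcal/mol or less; ranking is possible at M06-2X/def2-TZVP for 381 pairs: at ωB97M-V/def2-TZVP the ranking comes out the same in 357, opposite in none, too close to call in 24; the pairs counted for the class include this pair.

Given a further pair from this class, the difference at M06-2X/def2-TZVP is kept as the estimate at ωB97M-V/def2-TZVP, with 0.6 kcal/mol either way covering eight cases out of ten; in 357 of the 381 ranked pairs the lower member stays the same; one reaction energy alone shifts by 1.7 kcal/mol in the median, at least double the 0.3 kcal/mol of a difference; what is measured is the change of level, not the error of either level.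

Carried over unchanged, this pair's difference would be off by 0.3 kcal/mol, within the 0.6 kcal/mol allowed; the (methoxycarbonyl)methyl member stays the lower member, at M06-2X/def2-TZVP and at ωB97M-V/def2-TZVP.

How often such an estimate holds was counted on some computed cases of the class; for further cases it may hold less often.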